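`CC(C)/[CH:8]=[S+:6]/[O-:9].C/[CH:7]=[CH:2]/c1ccco1`

How does this sulfine join the alkene, and where on the way does the barrier stand?

Let us take it patiently, and begin with the ring of five atoms in which the bonds change: C8, S6, O9, C2 and C7. Here is the step as drawn: `CC(C)/[CH:8]=[S+:6]/[O-:9].C/[CH:7]=[CH:2]/c1ccco1>>CC(C)[C@@H:8]1[S:6][O:9][C@H:2](c2ccco2)[C@H:7]1C`. The step drawn here, read from left to right, is a 1,3-dipolar cycloaddition of a sulfine (a thiocarbonyl oxide) to an alkene. This sulfine has two forms, and this step starts from the one with the larger group on carbon across from the oxygen; its barrier and reaction energy count from that form alone.

Now read the structures. In the sulfine, C8 carries the isopropyl group and a hydrogen and is double-bonded to S6. S6 carries the formal positive charge and is bonded to O9, which carries the formal negative charge. In the alkene, C7 carries the methyl group, C2 carries the furan ring, and C7 and C2 share the double bond. The product holds a five-membered ring. In it, S6 is bonded to C8 and O9, and C2 is bonded to O9 and C7. Two bonds form: C8-C7 forms between the two carbon ends, and O9-C2 forms between the oxygen and the carbon that bears the furan ring. In the same step, C8-S6 drops to a single bond and C7-C2 drops to a single bond. Neither formal charge remains in the product.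

For the numbers from here on, read every energy as electronic energy at B3LYP-D3(BJ)/def2-SVP in the gas phase unless the sentence names something else, and every barrier as measured from the complex of the two partners. For the bonds, bond orders are Wiberg bond orders in the IAO basis and charges are IAO charges.

Now keep your eye on the atom pairs C8 and C7, and O9 and C2: 1% into the stretch of the path in which the bonds change, the electronic energy at B3LYP-D3(BJ)/def2-SVP in the gas phase stands at 4.6 kcal/mol above the complex of the two partners; C8-C7 is 2.60 Å long (bond order 0.10), O9-C2 is 2.92 Å long (0.03).

Where does the transition state lie? The transition state lies at 27% of the stretch of the path in which the bonds change. How high is the climb to it? The calculation gives the climb as a 10.0 kcal/mol barrier above the complex of the two partners, in electronic energy at B3LYP-D3(BJ)/def2-SVP in the gas phase. The same climb comes out as a 17.8 kcal/mol barrier above the complex of the two partners, in electronic energy at ωB97M-V/def2-TZVP//B3LYP-D3(BJ)/def2-SVP in the gas phase.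

Is this transition state early or late? Judged by how far the bond changes have come at the transition state, 30% on average (under 40% early, over 60% late), the transition state is early; the per cent of the stretch says where it lies on the way, which is another measure.

Do C8-C7 and O9-C2 change together or one after the other? Along the path O9-C2 lags behind C8-C7. The path runs in two stages through a single transition state, with no minimum between them. Bond by bond, C8-C7 has made half of its change by 28% of the stretch of the path in which the bonds change, while O9-C2 has made half of its change by 79% of that stretch.

Turn once more to C8-C7 and O9-C2: 100% into the stretch of the path in which the bonds change, the electronic energy at B3LYP-D3(BJ)/def2-SVP in the gas phase stands at 19.1 kcal/mol below the complex of the two partners; C8-C7 is 1.55 Å long (bond order 0.97), O9-C2 is 1.57 Å long (0.84). At 100% of that stretch the path is not yet at its end: the energy there lies 11.5 kcal/mol above the minimum at the product end of the path. For the whole step the calculation finds a -30.6 kcal/mol reaction energy between the minima at the two ends of the path, in electronic energy at B3LYP-D3(BJ)/def2-SVP in the gas phase. The def2-SVP basis is too small for the bonds of oxidised sulfur. This step's reaction energy is better taken from ωB97M-V/def2-TZVP, which on the same geometries gives -27.2 kcal/mol.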